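What happens to the atoms in the step `C[C:3](C)=[NH:2].C=C[CH:5]([NH2:4])[CH3:7]>>[H]/[N:4]=[CH:5]/C=C.C[C:3](C)([NH2:2])[CH3:7]`, and what barrier does this step carry?

In `C[C:3](C)=[NH:2]`, the carbon C3 carries two methyl groups and is joined by a double bond to N2, which bears one hydrogen. In `C=C[CH:5]([CH3:7])[NH2:4]`, the carbon C5 carries one hydrogen, a vinyl group, the methyl carbon C7 and the amino nitrogen N4. N4 bears two hydrogens, and H4 is the one that reacts. The vinyl group stands next to the reacting atoms and holds none of the bonds that change. The same is true of the two methyl groups on C3. Steps of two public data sets, computed anew, with the same pattern of forming, breaking and order-changing bonds between the same elements make up its class.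

Two bonds form in this step: C3-C7 and N2-H4. Two bonds break: C7-C5 and H4-N4. The methyl group of C7 passes from C5 to C3, and H4 passes from N4 to N2, in the same step. C5-N4 rises to a double bond, and C3-N2 drops to a single bond. At the saddle point, the reacting atoms C3, N2, H4, N4, C5 and C7 form a ring of six atoms. The products are `[H]/[N:4]=[CH:5]/C=C` and `C[C:3](C)([CH3:7])[NH2:2]`. In the first, C5 now bears the vinyl group, its hydrogen and a double bond to N4, which keeps one hydrogen. In the second, C3 now bears three methyl groups and the amino nitrogen N2, which has two hydrogens.

Counted from the separated molecules: electronic energies, gas phase, geometries from B3LYP-D3(BJ)/def2-SVP throughout. This step's barrier reads 73.2 kcal/mol at M06-2X/def2-TZVP and 74.8 kcal/mol at ωB97M-V/def2-TZVP, a move by +1.6 kcal/mol. That move has a median of +1.9 kcal/mol in its class (88 steps computed alike) and runs from +0.4 kcal/mol to +2.6 kcal/mol in eight of ten: this step lies inside that span. What to allow for on a next step of this class computed alike: 1.5 kcal/mol around the barrier at M06-2X/def2-TZVP with the class's median added, as in eight of ten or more of these steps. For this step too the sum came within the allowance: 75.1 kcal/mol, 0.3 kcal/mol from its barrier at ωB97M-V/def2-TZVP; taken as it is, the barrier at M06-2X/def2-TZVP misses that at ωB97M-V/def2-TZVP by 1.6 kcal/mol; this step is one of the 88 steps counted.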